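`C/[N:7]=[C:5](/C)[C:8](O)=[CH2:6]`

Notes to self, ring closure of the hydroxy azadiene. The bonds change in a ring of four reacting atoms at the saddle point: N7, C5, C8 and C6. The reactant `C/[N:7]=[C:5](/C)[C:8](O)=[CH2:6]` is an open chain. N7 is double-bonded to C5, C5 is single-bonded to C8, and C8 carries the hydroxyl group and a double bond to the terminal methylene C6. N7 and C5 each carry a methyl group. The product `C[N:7]1[CH2:6][C:8](O)=[C:5]1C` has the two chain ends joined.

Reading the bonds off the drawings: C6-N7 forms. C8-C6 drops to a single bond. C8-C5 rises to a double bond. C5-N7 drops to a single bond. One new bond, no bond broken outright, and the two double bonds of the chain are traded for one double bond inside the new ring.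

The saddle point and the minima on both sides of it were optimised at B3LYP-D3(BJ)/def2-SVP in the gas phase; the other two levels are single points on those geometries. Convention for these notes: what follows is electronic energy at B3LYP-D3(BJ)/def2-SVP in the gas phase wherever nothing else is named, with each barrier counted from the minimum at the reactant end of the path.

Questions to keep open. What does going from the level of the geometries to each of the other two do to the barrier? How high is the barrier at each of the three? And what does the ring closure cost between the two minima?

Shifts before absolute values. For the step to the Minnesota level, in electronic energy in the gas phase, the change from B3LYP-D3(BJ)/def2-SVP to M06-2X/def2-TZVP//B3LYP-D3(BJ)/def2-SVP raises the barrier, counted from the minimum at the reactant end of the path, by 3.8 kcal/mol. For the range-separated one, in electronic energy in the gas phase, the change from B3LYP-D3(BJ)/def2-SVP to ωB97M-V/def2-TZVP//B3LYP-D3(BJ)/def2-SVP raises the barrier, counted from the minimum at the reactant end of the path, by 2.1 kcal/mol.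

Now the barriers themselves, same order of levels: on the geometries optimised at B3LYP-D3(BJ)/def2-SVP, the saddle point's and those of the minima on both sides, the barrier in electronic energy above the minimum at the reactant end of the path in the gas phase comes to 58.6 kcal/mol at B3LYP-D3(BJ)/def2-SVP, 62.3 kcal/mol at M06-2X/def2-TZVP and 60.6 kcal/mol at ωB97M-V/def2-TZVP.

Reaction energies, kept apart from the barriers. Between open chain and ring the calculation finds a reaction energy of 18.5 kcal/mol in electronic energy between the minima at the two ends of the path at B3LYP-D3(BJ)/def2-SVP in the gas phase. The next level in the order has a reaction energy of 17.4 kcal/mol in electronic energy between the minima at the two ends of the path at M06-2X/def2-TZVP//B3LYP-D3(BJ)/def2-SVP in the gas phase. The remaining single point comes out as a reaction energy of 17.2 kcal/mol in electronic energy between the minima at the two ends of the path at ωB97M-V/def2-TZVP//B3LYP-D3(BJ)/def2-SVP in the gas phase.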